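`C/[N:7]=[N+:5](\C)[N-:2]C.c1coc([C:4]#[CH:9])c1>>C[N:7]1[N:5](C)[N:2](C)[C:4](c2ccco2)=[CH:9]1`

`C/[N:7]=[N+:5](\C)[N-:2]C.FC(F)(F)[C:4]#[CH:9]>>C[N:7]1[N:5](C)[N:2](C)[C:4](C(F)(F)F)=[CH:9]1`

The pair shown is made of two reactions of a single class: each time, from left to right as drawn, a 1,3-dipolar cycloaddition of an azimine to an alkyne.

Same in both: the left-hand side holds the azimine `C/[N:7]=[N+:5](\C)[N-:2]C`, a chain N7-N5-N2 with a methyl group on each nitrogen, a formal plus on N5 and a formal minus on N2. Its partner is a terminal alkyne, with C4 triple-bonded to C9 and a hydrogen on C9. The right-hand side is one molecule with a ring of five atoms: N7, N5, N2, C4 and C9. For the 2-furyl member and the trifluoromethyl member alike, two bonds form, N7-C9 and N2-C4, and no bond breaks as drawn. N7-N5 drops to a single bond, C9-C4 drops to a double bond, and the formal charges on N5 and N2 are gone.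

The one group that changes is the group on C4. The 2-furyl member has a furan ring there, attached through the ring carbon next to the ring oxygen. The trifluoromethyl member has a carbon bearing three fluorines there. On the left-hand side, this group sits directly on the alkyne carbon C4, an atom whose bonds change. On the right-hand side, it sits on that same atom, now a ring atom bonded to N2 and C9.

Either member's reaction energy is a difference between the separate, relaxed molecules of the two sides: right-hand side less left-hand side; a difference of 1.0 kcal/mol or less is too close to call; above that, the lower reaction energy is the more negative or less positive one; structures are not part of the comparison: reactants and products are those optimised at B3LYP-D3(BJ)/def2-SVP for both levels; the reaction energies compared are electronic ones, for the gas phase.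

At B3LYP/def2-SVP, -48.7 kcal/mol is computed as the reaction energy of the 2-furyl member, -54.3 kcal/mol as that of the trifluoromethyl member: the trifluoromethyl member is lower in reaction energy by 5.6 kcal/mol.

Taken at B3LYP-D3(BJ)/def2-SVP, the reaction energy is -56.4 kcal/mol in the 2-furyl member's case and -61.2 kcal/mol in the trifluoromethyl member's, so that the trifluoromethyl member lies 4.8 kcal/mol lower.

The trifluoromethyl member's reaction energy less the 2-furyl member's equals the energy of an exchange on paper, in which the trifluoromethyl member's reaction runs forwards and the 2-furyl member's backwards.

Putting B3LYP-D3(BJ)/def2-SVP in place of B3LYP/def2-SVP shifts the 2-furyl member's reaction energy by -7.7 kcal/mol and the trifluoromethyl member's by -6.9 kcal/mol; the difference between the two changes by 0.8 kcal/mol, from -5.6 kcal/mol to -4.8 kcal/mol.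

Within the class (590 counted pairs from 390 reactions), the median shift of a reaction energy is 8.0 kcal/mol in size, the median change of a difference 0.5 kcal/mol; eight in ten differences change by 0.9 kcal/mol or less; for the 477 pairs that can be ranked at B3LYP/def2-SVP, the ranking at B3LYP-D3(BJ)/def2-SVP is the same in 439, reversed in none and too close to call in 38; this pair is one of the pairs counted for the class.

Given a further pair from this class, no correction is applied: the difference at B3LYP/def2-SVP is taken over at B3LYP-D3(BJ)/def2-SVP, and eight times out of ten that misses by 0.9 kcal/mol or less; of the 477 ranked pairs the ranking survives in 439; a difference changes by 0.5 kcal/mol in the median, a reaction energy on its own shifts by 8.0 kcal/mol: at least twice as much; whether either level is right in itself, these counts do not say.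

In this pair the difference changes by 0.8 kcal/mol, within the rule's 0.9 kcal/mol; the trifluoromethyl member stays the lower member, at B3LYP/def2-SVP and at B3LYP-D3(BJ)/def2-SVP.

How often such an estimate holds was counted on some computed cases of the class; for further cases it may hold less often.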